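`CC(=O)O/[CH:7]=[CH:3]/[CH2:8][S:6][C:2]#[N:4]`

The ring to hold in mind is the one the reacting atoms form at the saddle point: six atoms, running N4, C2, S6, C8, C3, C7 and back to N4. The step as drawn: `CC(=O)O/[CH:7]=[CH:3]/[CH2:8][S:6][C:2]#[N:4]>>CC(=O)O[C@H:7]([CH:3]=[CH2:8])[N:4]=[C:2]=[S:6]`. Reading the left side: the ester group hangs on C7 through its oxygen, C7 is double-bonded to C3, C3 carries the methylene carbon C8, and C8 holds the sulfur S6, which is joined to the cyano group, C2 and N4. On the right side, N4 sits on C7 beside the ester oxygen, the sulfur is terminal, and C8 is a methylene end. C7 is drawn as a stereocentre there.

So N4-C7 forms and S6-C8 breaks. C3-C7 drops to a single bond, and C8-C3 rises to a double bond. C2-S6 rises to a double bond, and N4-C2 is drawn triple on the left and double on the right.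

The step drawn here, read from left to right, is a [3,3]-sigmatropic rearrangement of an allylic cyanate or thiocyanate to an isocyanate or isothiocyanate.

So far this is only the drawing. What stays open: how high does the saddle point stand above the reactant, how much energy does the whole step release, and how far apart do the available levels put these numbers?

The saddle point and the minima on both sides were optimised at B3LYP-D3(BJ)/def2-SVP in the gas phase. Every other level here is a single point on those geometries. Convention for these notes: energies are given in electronic energy at B3LYP-D3(BJ)/def2-SVP in the gas phase, unless something else is named, and a barrier is counted from the reactant at its lowest located minimum.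

For the height of the saddle point, the calculation finds a barrier in electronic energy above the reactant at its lowest located minimum at B3LYP-D3(BJ)/def2-SVP in the gas phase that comes to 15.0 kcal/mol. The whole step, read from left to right, comes out with a reaction energy of -10.1 kcal/mol in electronic energy between the reactant and the product, each at its lowest located minimum at B3LYP-D3(BJ)/def2-SVP in the gas phase.

My order for the rest: B3LYP/6-31G(d), whose functional name stands inside the geometry's own level, then ωB97X-D/def2-SVP, whose basis set stands there.

On to the first of these, on the same structures. This single point gives a barrier in electronic energy above the reactant at its lowest located minimum at B3LYP/6-31G(d)//B3LYP-D3(BJ)/def2-SVP in the gas phase that comes to 16.7 kcal/mol. For the whole step it gives a reaction energy of -7.7 kcal/mol in electronic energy between the reactant and the product, each at its lowest located minimum at B3LYP/6-31G(d)//B3LYP-D3(BJ)/def2-SVP in the gas phase. With B3LYP-D3(BJ)/def2-SVP as the reference, B3LYP/6-31G(d)//B3LYP-D3(BJ)/def2-SVP gives a barrier, counted from the reactant at its lowest located minimum, that is 1.7 kcal/mol higher, in electronic energy in the gas phase.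

Now the second one, again on the same structures. Here the saddle point comes with a barrier in electronic energy above the reactant at its lowest located minimum at ωB97X-D/def2-SVP//B3LYP-D3(BJ)/def2-SVP in the gas phase that comes to 22.2 kcal/mol. The whole step carries a reaction energy of -9.7 kcal/mol in electronic energy between the reactant and the product, each at its lowest located minimum at ωB97X-D/def2-SVP//B3LYP-D3(BJ)/def2-SVP in the gas phase. With B3LYP-D3(BJ)/def2-SVP as the reference, ωB97X-D/def2-SVP//B3LYP-D3(BJ)/def2-SVP gives a barrier, counted from the reactant at its lowest located minimum, that is 7.2 kcal/mol higher, in electronic energy in the gas phase.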